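`N[C:8](=O)[N:2]1[CH2:6][CH2:5]1`

On the ring nitrogen N2 of an aziridine sits a carboxamide group, in the step `N[C:8](=O)[N:2]1[CH2:6][CH2:5]1>>N[C:8](=O)[CH2:5][N:2]=[CH2:6]`. What changes in this step is this: a carbon-carbon bond forms, a carbon-carbon bond breaks, a carbon-nitrogen bond breaks and a carbon-nitrogen single bond becomes a double bond; the class of this step holds steps that start from one molecule, taken from two public data sets and computed anew, that share one pattern of such changes with it. In the steps of one class the same bonds change and the same ones share an atom; the members have at most 10 non-hydrogen atoms.

What do the reacting atoms carry in the reactant `N[C:8](=O)[N:2]1[CH2:6][CH2:5]1`? N2 is bonded to three carbons: the carbonyl carbon C8 and the ring carbons C5 and C6. C5 and C6 are methylene carbons, bonded to each other and to N2, and these three atoms make up a three-membered ring. C8 stands outside the ring and bears a doubly bonded oxygen and an amino group.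

Which bonds change, and between which atoms? The C6-C5 bond breaks, and this opens the ring. The C8-N2 bond breaks as well. The new C8-C5 bond forms, and the N2-C6 bond rises to a double bond. At the saddle point the reacting atoms C8, N2, C6 and C5 form a ring of four atoms.

What is new in the product? `[CH2:6]=[N:2][CH2:5][C:8](N)=O` is an open chain: C5 now bears the amide carbon C8, and N2 is an imine nitrogen with C6 as its methylene end.

Geometries from B3LYP-D3(BJ)/def2-SVP; on them electronic energies in the gas phase, barriers from the minimum at the reactant end of the path.

This step's barrier reads 81.0 kcal/mol at B3LYP/def2-SVP and 80.8 kcal/mol at B3LYP-D3(BJ)/def2-SVP, a move by -0.2 kcal/mol. Of its class 162 steps are computed alike: for them that move has a median of -0.6 kcal/mol, and eight of ten lie between -1.7 kcal/mol and +0.2 kcal/mol: this step lies inside that span. A median move of -0.6 kcal/mol is less than the scatter around it: the allowance counts for more than the median; for a next step of this class computed alike, add the class's median to its barrier at B3LYP/def2-SVP and allow 1.1 kcal/mol either way for the barrier at B3LYP-D3(BJ)/def2-SVP: the sum lay that near in eight of ten or more of the steps counted. Taken as it is, this step's barrier at B3LYP/def2-SVP misses the one at B3LYP-D3(BJ)/def2-SVP by 0.2 kcal/mol; adding the median gives 80.4 kcal/mol and leaves 0.4 kcal/mol: within the allowance; on this step the median added makes the miss larger, not smaller. This step is itself among the 162 steps counted.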